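Start with what sits where, because that is all a chemist has before any calculation. The step as drawn is `c1ccc(-[c:12]2[cH:13][cH:10][c:5]([O:6][CH2:11][CH:2]=[CH2:8])[cH:1][cH:9]2)nc1>>c1ccc([C:12]2=[CH:13][C@@H:10]([CH2:8][CH:2]=[CH2:11])[C:5](=[O:6])[CH:1]=[CH:9]2)nc1`. On the benzene ring, C5 carries the oxygen O6, and O6 carries an allyl chain running C11, C2, C8, with the double bond between C2 and C8. C10 stands next to C5 and bears a hydrogen. C1, on the other side of C5, bears a hydrogen too. A pyridine ring sits on C12, across the ring from C5, and C13 links C12 to C10. Counting from C10 through C5, O6, C11 and C2 to C8 gives a chain of six atoms.

On the right of the arrow the allyl chain hangs from C10 through C8, and the ring is a ketone at C5 with two carbon-carbon double bonds. C10-C8 forms and O6-C11 breaks. C5-O6 rises to a double bond, C11-C2 rises to a double bond, and C2-C8 drops to a single bond. In the ring, C13-C12 rises to a double bond, C9-C1 rises to a double bond, C10-C5 drops to a single bond and C10-C13 drops to a single bond. As drawn, from left to right, this step is a Claisen-type [3,3]-sigmatropic rearrangement of an allyl vinyl or allyl aryl ether, sulfide or amine.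

What follows is electronic energy at B3LYP-D3(BJ)/def2-SVP in the gas phase, with each barrier counted from the minimum at the reactant end of the path, wherever nothing else is named. Bond orders are Wiberg bond orders in the IAO basis and charges are IAO charges.

Now keep an eye on the gap between C10 and C8, and on the bond from O6 to C11. 4% into the stretch of the path in which the bonds change, the electronic energy at B3LYP-D3(BJ)/def2-SVP in the gas phase stands at 13.3 kcal/mol above the minimum at the reactant end of the path; C10-C8 is 2.62 Å long (bond order 0.04), O6-C11 is 1.51 Å long (0.87).

Where along this stretch does the transition state stand? 54% of the stretch of the path in which the bonds change lies before the transition state. At that saddle point, six of the labelled atoms form a ring, in a chair shape.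

How high is it? For the climb, the calculation gives a 33.9 kcal/mol barrier at B3LYP-D3(BJ)/def2-SVP in the gas phase, in electronic energy, above the minimum at the reactant end of the path, and next to it a 39.7 kcal/mol barrier at ωB97M-V/def2-TZVP//B3LYP-D3(BJ)/def2-SVP in the gas phase, in electronic energy, above the minimum at the reactant end of the path. The path runs in one stage.

How far have the two bonds got at the transition state? At the transition state the two forming and breaking bonds stand, on average, at 55% of their change in bond order; under 40% counts as early and over 60% as late, so it is central; the per cent of the stretch measures something else, the place on the way.

Of C10-C8 and O6-C11, which has come further there? At the transition state, C10-C8 is less advanced than O6-C11.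

Do O6-C11 and C10-C8 change together or one after the other? Along the path O6-C11 changes before C10-C8. O6-C11 is half changed at 38% of the stretch of the path in which the bonds change, while C10-C8 is half changed at 63% of that stretch.

Beyond the saddle point, look once more at C10-C8 and O6-C11. 99% into the stretch of the path in which the bonds change, the electronic energy at B3LYP-D3(BJ)/def2-SVP in the gas phase stands at 19.4 kcal/mol above the minimum at the reactant end of the path; C10-C8 is 1.64 Å long (bond order 0.87), O6-C11 is 2.54 Å long (0.04). At 99% of that stretch the path is not yet at its end: the energy there lies 6.5 kcal/mol above the minimum at the product end of the path. The step comes out with a 12.9 kcal/mol reaction energy at B3LYP-D3(BJ)/def2-SVP in the gas phase, in electronic energy, between the minima at the two ends of the path.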